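`C[C:2](C)=[N+:5]=[N-:6].c1coc(C[C:4]#[CH:9])n1`

Two methyl groups sit on C2, and a methylene arm sits on C4 and links it to an oxazole ring: `C[C:2](C)=[N+:5]=[N-:6].c1coc(C[C:4]#[CH:9])n1>>C[C:2]1(C)[N:5]=[N:6][CH:9]=[C:4]1Cc1ncco1`. C9 carries a hydrogen. N5 stands between C2 and N6. C2-C4 forms. N6-C9 forms. The new ring holds five atoms: C2, N5, N6, C9 and C4.

The step drawn here, read from left to right, is a 1,3-dipolar cycloaddition of a diazo compound to an alkyne.

Now I retell what one would expect from the drawing alone. The two methyl groups on C2 should make the diazo compound rather reactive. The forecaster judged the alkyne unactivated. It reasoned that the oxazole ring would stay out of conjugation with the triple bond. The forecaster expected the methyl groups to hold the barrier below what an unactivated alkyne would otherwise need. The forecaster reasoned that two pi bonds would be traded for two sigma bonds. It expected the loss of the triple bond to be a large driving force.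

I need real energies now. What follows is electronic energy at ωB97M-V/def2-TZVP on geometries from B3LYP-D3(BJ)/def2-SVP in the gas phase, with each barrier counted from the separated molecules, wherever nothing else is named. I start with the bare climb. The calculation gives an 11.3 kcal/mol barrier at ωB97M-V/def2-TZVP//B3LYP-D3(BJ)/def2-SVP in the gas phase, in electronic energy, above the separated molecules. The blind forecast of 17.0 kcal/mol for the barrier in electronic energy above the separated molecules at ωB97M-V/def2-TZVP//B3LYP-D3(BJ)/def2-SVP in the gas phase turned out 5.7 kcal/mol too high.

I keep the same saddle point and change the kind of energy, one stop at a time. Zero-point energy comes in here, and I write down a 12.7 kcal/mol barrier at ωB97M-V/def2-TZVP//B3LYP-D3(BJ)/def2-SVP in the gas phase, in electronic energy with zero-point energy, above the separated molecules. Enthalpy is the next stop, with a 12.0 kcal/mol barrier at ωB97M-V/def2-TZVP//B3LYP-D3(BJ)/def2-SVP in the gas phase, in enthalpy, above the separated molecules. Free energy follows, and I record a 26.1 kcal/mol barrier at ωB97M-V/def2-TZVP//B3LYP-D3(BJ)/def2-SVP in the gas phase, in free energy (harmonic, 1 atm), above the separated molecules.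

The soft vibrations need a word. The treatment of low modes after Grimme places each vibration's entropy between that of a harmonic oscillator and that of a free rotor, closer to the rotor the softer the vibration, while zero-point energy and enthalpy stay harmonic. With that treatment I have a 26.4 kcal/mol barrier at ωB97M-V/def2-TZVP//B3LYP-D3(BJ)/def2-SVP in the gas phase, in free energy (low modes after Grimme, 1 atm), above the separated molecules.

The standard state is the last switch. The harmonic treatment now gives me a 24.2 kcal/mol barrier at ωB97M-V/def2-TZVP//B3LYP-D3(BJ)/def2-SVP in the gas phase, in free energy (harmonic, 1 M), above the separated molecules. Low modes after Grimme give me a 24.5 kcal/mol barrier at ωB97M-V/def2-TZVP//B3LYP-D3(BJ)/def2-SVP in the gas phase, in free energy (low modes after Grimme, 1 M), above the separated molecules.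

So far I have counted from the separated molecules. The two partners can also meet first, and that is a second zero. From there I count a 16.6 kcal/mol barrier at ωB97M-V/def2-TZVP//B3LYP-D3(BJ)/def2-SVP in the gas phase, in electronic energy, above the complex of the two partners. The same zero also carries a 19.3 kcal/mol barrier at ωB97M-V/def2-TZVP//B3LYP-D3(BJ)/def2-SVP in the gas phase, in free energy (low modes after Grimme, 1 M), above the complex of the two partners.

How far apart do the two zeros lie? Counted from the complex of the two partners the barrier in electronic energy at B3LYP-D3(BJ)/def2-SVP in the gas phase is 7.2 kcal/mol higher than counted from the separated molecules. One caution: in a basis of this size each partner borrows the other's basis functions once the two are close, which lowers the complex and the transition state by a few kcal/mol against the separated molecules (basis-set superposition).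

Now I follow the step to its end, the ring itself. I find a -57.1 kcal/mol reaction energy at ωB97M-V/def2-TZVP//B3LYP-D3(BJ)/def2-SVP in the gas phase, in electronic energy, between the minima at the two ends of the path. I also note a -51.9 kcal/mol reaction energy at B3LYP-D3(BJ)/def2-SVP in the gas phase, in electronic energy, between the minima at the two ends of the path. I then take a -62.3 kcal/mol reaction energy at ωB97M-V/def2-TZVP//B3LYP-D3(BJ)/def2-SVP in the gas phase, in electronic energy, between the separate, relaxed molecules of the two sides. The blind forecast of -46.0 kcal/mol for the reaction energy in electronic energy between the separate, relaxed molecules of the two sides at ωB97M-V/def2-TZVP//B3LYP-D3(BJ)/def2-SVP in the gas phase turned out 16.3 kcal/mol too high.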